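Which end of the alkyne `C#CCN(C)C(C)=O` bonds to which end of `CC(C)=[S+][O-]`, and what barrier does each of the two orientations have?

In `C[C:2](C)=[S+:5][O-:9]`, C2 carries two methyl groups and is double-bonded to the positively charged S5, and S5 carries the negatively charged O9. In `CC(=O)N(C)C[C:7]#[CH:8]`, C7 carries a methylene group leading to the amide nitrogen, while its triple-bond partner C8 carries a hydrogen. Each path closes a five-membered ring from C2, S5, O9 and the two alkyne carbons, and two bonds form in each. One path, named substituted carbon at oxygen, forms C2-C8 and O9-C7 and gives `CC(=O)N(C)C[C:7]1=[CH:8][C:2](C)(C)[S:5][O:9]1`. The other, named substituted carbon at carbon, forms C2-C7 and O9-C8 and gives `CC(=O)N(C)C[C:7]1=[CH:8][O:9][S:5][C:2]1(C)C`. In both, C2-S5 drops to a single bond and C7-C8 drops to a double bond.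

The forecaster reasoned that joining C2 to C7 would bring two substituted centres into one forming bond. It reasoned that pairing C2 with C8 and O9 with C7 would avoid this. The forecaster argued that C2 should be the electron-rich end of the dipole (probably a mistake, as that end is more likely the negatively charged O9) and that C8 should be the site a nucleophilic partner attacks. It judged that the amide group would stand too remote to reverse this. The forecaster expected that the substituted carbon at oxygen path would have the lower barrier, and it guessed a definite gap between the two barriers.

Unless something else is named, an energy here is an electronic energy at ωB97M-V/def2-TZVP on geometries from B3LYP-D3(BJ)/def2-SVP in the gas phase, and a barrier is counted from the separated molecules. The blind forecast that the substituted carbon at oxygen path would have the lower barrier holds: the barrier in electronic energy above the separated molecules at ωB97M-V/def2-TZVP//B3LYP-D3(BJ)/def2-SVP in the gas phase on the substituted carbon at oxygen path, 20.8 kcal/mol, is lower than that on the substituted carbon at carbon path, 23.4 kcal/mol. On the size of the gap, the blind forecast of 3.0 kcal/mol for the gap by which the substituted carbon at oxygen path would lie below the other, both barriers taken in electronic energy above the separated molecules at ωB97M-V/def2-TZVP//B3LYP-D3(BJ)/def2-SVP in the gas phase, came out 0.4 kcal/mol too large, which counts as a hit. The substituted carbon at oxygen path is favoured over the substituted carbon at carbon path, of the paths computed. In the calculation, the barrier in electronic energy above the separated molecules at ωB97M-V/def2-TZVP//B3LYP-D3(BJ)/def2-SVP in the gas phase of the substituted carbon at carbon path lies 2.6 kcal/mol above that of the substituted carbon at oxygen path.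

The two forming bonds can now be followed to the transition states, where the reacting atoms form a ring of five atoms on both paths. The optimised structures show 2.17 Å for C2-C8 and 2.21 Å for O9-C7 at the transition state of the substituted carbon at oxygen path, beside 2.33 Å for C2-C7 and 2.04 Å for O9-C8 at the transition state of the substituted carbon at carbon path. How far have these bonds come at that point? Bond orders are Wiberg bond orders in the IAO basis, at B3LYP-D3(BJ)/def2-SVP. The mean share of their change in bond order that the two forming bonds have made at the transition state of the substituted carbon at oxygen path, 30%, and that at the transition state of the substituted carbon at carbon path, 31%, are about the same. The transition state is early in both paths.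

How evenly the two new bonds form is the next question. The synchronicity at the transition state of the substituted carbon at carbon path, 1.00, is larger than that at the transition state of the substituted carbon at oxygen path, 0.82, and C2-C7 and O9-C8 are about equally far along at the transition state of the substituted carbon at carbon path.

Now the two ring products. For these, the reaction energy in electronic energy between the separate, relaxed molecules of the two sides at ωB97M-V/def2-TZVP//B3LYP-D3(BJ)/def2-SVP in the gas phase on the substituted carbon at oxygen path, -51.2 kcal/mol, and that on the substituted carbon at carbon path, -50.5 kcal/mol, are about the same.

The method used for the geometries offers a second view of the two barriers. It gives an 11.1 kcal/mol barrier in electronic energy above the separated molecules at B3LYP-D3(BJ)/def2-SVP in the gas phase on the substituted carbon at oxygen path. Beside it stands a 12.1 kcal/mol barrier in electronic energy above the separated molecules at B3LYP-D3(BJ)/def2-SVP in the gas phase on the substituted carbon at carbon path.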